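The forecaster thought of one thing on seeing `O=[C:5]1[CH:2]=[C:1](c2ccccc2)[C@H:7]1c1cccnc1>>O=[C:5]=[CH:2]/[C:1](c1ccccc1)=[CH:7]/c1cccnc1`: a ring that would open at a single bond. The step drawn here, read from left to right, is an electrocyclic ring opening of a cyclobutenone to a vinylketene. Take a moment with the drawing before anything else. The reactant holds a four-membered ring. In it, C5 carries the carbonyl oxygen, C2 and C1 share the ring double bond, and C7 carries a hydrogen and the pyridyl group. The phenyl group sits on C1. What has to change? C5-C7 breaks, C5-C2 rises to a double bond, C1-C7 rises to a double bond, and C2-C1 drops to a single bond. On the right-hand side you see C5 with double bonds to the oxygen and to C2.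

What would the substituents do to the cost of this opening? The forecaster reasoned that the phenyl group on C1 would stabilise the extended system as it forms. The forecaster argued that the pyridyl group on C7 could begin to conjugate with the forming double bond to C1. The forecaster judged that the carbonyl on C5 would make this opening easier than that of a ring without it. It concluded that the two aryl groups should bring the barrier down from that of an unsubstituted case. How long should the breaking bond be at the transition state? The forecaster pictured it stretched past a normal single bond and short of the open product. And where on the path should the transition state lie? The forecaster reasoned that the opening would release energy and that the transition state would therefore be early.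

Now you can turn to the calculation. How far does C5-C7 stretch? The calculation starts from a C5-C7 distance of 1.59 Å at the reactant end of the path and arrives at a C5-C7 distance of 2.13 Å at the transition state. The forecast of 2.10 Å for C5-C7 came out 0.03 Å too short, which counts as a hit. The saddle point itself carries a single imaginary frequency of 507i cm-1. The path runs in one stage.

What about the other bonds? You need one convention here: charges are IAO charges and bond orders are Wiberg bond orders in the IAO basis, at B3LYP-D3(BJ)/def2-SVP. The optimised structure has a bond order of 0.39 for C5-C7 at the transition state, beside a bond order of 1.33 for C5-C2 and a bond order of 1.23 for C1-C7. The remaining ring bond shows a bond order of 1.39 for C2-C1. C5-C7 stands at 59% of its change in bond order. So where on the path does the saddle point stand? The blind forecast that the transition state would be early does not hold: the saddle point is central.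

Two atoms remain to look at, the ends of the breaking bond. You begin with C5 with a charge of 0.37 e at the reactant end of the path and C7 with a charge of -0.17 e. Then comes C5 with a charge of 0.40 e at the transition state, with C7 with a charge of -0.24 e.

Now for the energies. Energies are given in electronic energy at ωB97M-V/def2-TZVP//B3LYP-D3(BJ)/def2-SVP in the gas phase, unless something else is named, and a barrier is counted from the minimum at the reactant end of the path. The step as a whole carries a reaction energy in electronic energy between the minima at the two ends of the path at ωB97M-V/def2-TZVP//B3LYP-D3(BJ)/def2-SVP in the gas phase that comes to 2.3 kcal/mol. At this level and between these minima, the forecaster's guess that the opening would release energy does not hold. What do surroundings do to the climb? Going from the gas phase to the SMD (solvation model based on density) continuum model of toluene at B3LYP-D3(BJ)/def2-SVP, in electronic energy, raises the barrier, counted from the minimum at the reactant end of the path, by 1.4 kcal/mol. Going from the gas phase to the SMD (solvation model based on density) continuum model of acetonitrile at B3LYP-D3(BJ)/def2-SVP, in electronic energy, raises the barrier, counted from the minimum at the reactant end of the path, by 2.3 kcal/mol. And how high is the climb itself? Keeping the structures of the saddle point and of the minima on both sides as B3LYP-D3(BJ)/def2-SVP gave them, the barrier in electronic energy above the minimum at the reactant end of the path in the gas phase is 20.0 kcal/mol at B3LYP-D3(BJ)/def2-SVP, 18.7 kcal/mol at B3LYP-D3(BJ)/def2-TZVP, 23.3 kcal/mol at M06-2X/6-311+G(d,p), 21.7 kcal/mol at PBE0-D3(BJ)/def2-TZVP and 24.5 kcal/mol at ωB97M-V/def2-TZVP. The blind forecast of 27.0 kcal/mol for the barrier in electronic energy above the minimum at the reactant end of the path at ωB97M-V/def2-TZVP//B3LYP-D3(BJ)/def2-SVP in the gas phase came out 2.5 kcal/mol too high.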